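The bonds that change are read off this drawing: `COC(=O)[C:9](C#N)=[N+:5]=[N-:3].C[CH:4]=[CH2:2]>>COC(=O)[C@@:9]1(C#N)[N:5]=[N:3][C@H:4](C)[CH2:2]1`. Two bonds form when these partners meet, C9-C2 and N3-C4. One partner is a diazo compound whose diazo carbon also carries a methyl ester group and a cyano group; the other is propene. The product is a five-membered ring holding a nitrogen-nitrogen double bond. In the calculation, the reactant end of the path is one complex in which the two partners lie side by side.

Reactant end of the path, transition state, product end: in that order, the Wiberg orders (IAO basis, at B3LYP-D3(BJ)/def2-SVP) of the bonds that change: C9-C2 0.00, 0.34, 0.98; N3-C4 0.00, 0.38, 0.97; C9-N5 1.28, 1.15, 0.87; C2-C4 1.97, 1.51, 0.98; N5-N3 2.48, 2.28, 2.01.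

A synchronicity of 1 would mean that the bonds that form or break (C9-C2 and N3-C4) have all gone through the same share of their change in bond order at the transition state; it is 0.94, and the bonds that only change their order are not counted in it.

C9-C2 joins the diazo carbon to the methylene end of propene. In the mode that belongs to the single imaginary frequency of 452i cm-1 at the transition state, C9-C2 has the largest share of the stretching of the two forming bonds: 55%.

Atom by atom, the IAO charge, at B3LYP-D3(BJ)/def2-SVP, in e at the reactant end of the path, the transition state, the product end: C9 -0.15, -0.06, 0.01; N5 0.27, 0.11, -0.10; N3 -0.01, -0.03, -0.07; C2 -0.31, -0.27, -0.26; C4 -0.12, -0.11, -0.02.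

N5 is the middle nitrogen of the diazo group, drawn with a formal positive charge and sitting between the diazo carbon and the terminal nitrogen. According to the computed charges, the largest shift toward negative charge among the labelled atoms on the way to the transition state is N5's: 0.16 e.

In the product N5 is a neutral ring nitrogen, singly bonded to the carbon that bears the ester group and the cyano group, and doubly bonded to its nitrogen neighbour. Added up over the changing bonds that end at one atom, the Wiberg orders at the reactant end of the path, at the transition state and at the product end come to: N5 (C9-N5 and N5-N3): 3.76, 3.43, 2.88, at the transition state neither lowest nor highest by as much as 0.10.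

For this ring closure of the diazo group onto the propene double bond, the calculation finds a barrier of 20.4 kcal/mol in electronic energy above the separated molecules at ωB97M-V/def2-TZVP//B3LYP-D3(BJ)/def2-SVP in the gas phase.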